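`O=[C:4]=[C:3](Cl)Cl.CC(=O)N(C)[C:8]#[C:5]C(F)(F)F`

Notes to self, reading the drawing atom by atom. C3 carries two chlorines, and its only other neighbour is C4, joined to it by a double bond. C4 holds the oxygen by a second double bond and has no further substituent. In the other molecule, C8 and C5 share a triple bond. C8 carries a nitrogen, and that nitrogen also has a methyl group and an acetyl group on it. C5 carries a trifluoromethyl group.

The step as drawn, with the reacting atoms labelled: `O=[C:4]=[C:3](Cl)Cl.CC(=O)N(C)[C:8]#[C:5]C(F)(F)F>>CC(=O)N(C)[C:8]1=[C:5](C(F)(F)F)[C:3](Cl)(Cl)[C:4]1=O`. The step drawn here, read from left to right, is a [2+2] cycloaddition of a ketene with an alkyne to a cyclobutenone.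

Reading the right-hand side, C3-C5 forms and C4-C8 forms, so two bonds form. C3-C4 drops to a single bond. C8-C5 is triple on the left and double on the right. The right-hand side has a four-membered ring. That ring runs C3, C4, C8, C5 and back to C3. C4 keeps its oxygen and C3 keeps both chlorines. The nitrogen stays on C8, right beside C4, and the trifluoromethyl group stays on C5, right beside C3. The drawing leaves open how the two new bonds share the path and how high the path climbs.

Now for the calculation. Here the level is B3LYP-D3(BJ)/def2-SVP in the gas phase, energies are told in electronic energy and a barrier is measured from the complex of the two partners, save where something else is named. The bond orders are of Wiberg's kind, in the IAO basis.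

The bonds to watch are C3-C5 and C4-C8: at 1% of the stretch of the path in which the bonds change, the electronic energy at B3LYP-D3(BJ)/def2-SVP in the gas phase is 17.8 kcal/mol above the complex of the two partners, with C3-C5 at 2.92 Å (bond order 0.01), C4-C8 at 2.34 Å (0.09).

Where does the transition state lie? The transition state lies at 16% of the stretch of the path in which the bonds change. The calculation gives the step a barrier that comes to 23.8 kcal/mol in electronic energy above the complex of the two partners at B3LYP-D3(BJ)/def2-SVP in the gas phase. Right beside it stands a barrier that comes to 26.6 kcal/mol in electronic energy above the complex of the two partners at ωB97M-V/def2-TZVP//B3LYP-D3(BJ)/def2-SVP in the gas phase.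

Is that transition state early or late? Early or late is judged here by the bond orders: on average the two forming bonds have come 27% of their way at the transition state (early under 40%, late over 60%), which makes it early; the place on the way, in per cent of the stretch, is a second measure.

Which of the two new bonds has come further there? At the transition state, C3-C5 is less advanced than C4-C8.

Do the two new bonds change together or one after the other? Along the path C3-C5 lags behind C4-C8. C4-C8 has made half of its change by 17% of the stretch of the path in which the bonds change, and C3-C5 has made half of its change by 71% of that stretch. The path runs in two stages through a single transition state, with no minimum between them.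

Then look again at C3-C5 and C4-C8: at 99% of the stretch of the path in which the bonds change, the electronic energy at B3LYP-D3(BJ)/def2-SVP in the gas phase is 10.7 kcal/mol below the complex of the two partners, with C3-C5 at 1.62 Å (bond order 0.92), C4-C8 at 1.49 Å (0.95). From the point at 99% of that stretch the energy has 40.2 kcal/mol yet to fall to the minimum at the product end of the path. The step as a whole has a reaction energy of -50.9 kcal/mol in electronic energy between the minima at the two ends of the path at B3LYP-D3(BJ)/def2-SVP in the gas phase.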